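The ring of atoms in which the bonds change has five members at the saddle point of `CC(C)/[CH:1]=[S+:2]/[O-:7].c1cncc([C:6]#[CH:3])c1>>CC(C)[C@H:1]1[S:2][O:7][C:6](c2cccnc2)=[CH:3]1`: C1, S2, O7, C6 and C3. Three of them come from one reactant, `CC(C)/[CH:1]=[S+:2]/[O-:7]`, where C1 is double-bonded to S2 and O7 hangs on S2 as a terminal oxygen. S2 bears a formal positive charge and O7 a formal negative charge, while C1 carries the isopropyl group and one hydrogen. The other two come from the alkyne `[CH:3]#[C:6]c1cccnc1`, where C3 is the terminal carbon with its hydrogen and C6 is the inner carbon, joined to the pyridine ring at a position meta to the ring nitrogen.

Which ends meet? The chain C1, S2, O7 has C1 and O7 as its two ends, and the drawn product `CC(C)[C@@H:1]1[CH:3]=[C:6](c2cccnc2)[O:7][S:2]1` shows how they take up the alkyne carbons: C1 is bonded to C3, the terminal carbon, and O7 is bonded to C6, the carbon with the pyridine ring. Both formal charges are gone in the product, where S2 has the two neighbours C1 and O7, and O7 has the two neighbours S2 and C6. C1 now has four different substituents, namely hydrogen, the isopropyl group, S2 and C3, so the product has a stereocentre at C1. The one double bond of the new ring lies between C3 and C6, with the hydrogen on C3 and the pyridine ring on C6.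

How high is the barrier to this closure? No structure was relaxed in a solvent: each number there rests on single points at the gas-phase geometries and is set against the gas phase; energies are electronic, at B3LYP-D3(BJ)/def2-SVP, the barrier counted from the complex of the two partners; 0.5 kcal/mol or less counts as about the same. The calculation gives the step a barrier of 16.6 kcal/mol in the gas phase. In the conductor-like model acetonitrile raises the barrier by 0.3 kcal/mol and toluene raises it by 0.2 kcal/mol: both count as about the same as in the gas phase. The pyridine ring stands on C6 on both sides of the arrow. In SMD acetonitrile lowers the barrier by 0.3 kcal/mol and toluene lowers it by 0.3 kcal/mol: both count as about the same as in the gas phase. The isopropyl group stands on C1 on both sides of the arrow. For acetonitrile SMD leaves the barrier 0.6 kcal/mol below the conductor-like model's, the larger of the two gaps between the models. Charges are IAO charges. The labelled atoms are C1, the carbon with the isopropyl group, S2 and O7, the sulfur and oxygen joined to it, and C3 and C6, the two alkyne carbons; C1-C3 and O7-C6 form, C1-S2 drops to a single bond, C3-C6 drops to a double bond, and S2-O7 is drawn single on both sides. Signs aside, the labelled atoms bear 0.33 e less charge at the transition state than at the reactant end of the path. Of every 100 steps computed alike whose labelled atoms bear over 0.10 e less charge, signs aside, at the transition state, acetonitrile in the conductor-like model lowers the barrier in 30, leaves it about the same in 35 and raises it in 35: this step is one of the 35 with about the same barrier; in SMD acetonitrile leaves this step's barrier about the same. With the geometries unchanged, a better level, ωB97M-V/def2-TZVP, gives this step a gas-phase barrier of 24.2 kcal/mol.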